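Take the reaction `[CH:4]#[N+:5][NH-:7].CO/[CH:9]=[CH:6]\C>>CO[C@H:9]1[NH:7][N:5]=[CH:4][C@H:6]1C` and ask which bonds have to be made and which have to be broken. The step drawn here, read from left to right, is a 1,3-dipolar cycloaddition of a nitrile imine to an alkene.

Which bonds, then? Two bonds form, C4-C6 and N7-C9, and no bond breaks outright. What becomes of the bonds already there? C4-N5 is drawn as a triple bond and drops to a double bond. C6-C9 is the double bond of the alkene and drops to a single bond. N5-N7 is drawn as a single bond on both sides of the arrow.

Now look at the molecules. What is the three-atom partner? In `[CH:4]#[N+:5][NH-:7]` you have a chain of C4, N5 and N7. C4 carries one hydrogen, N5 carries the formal positive charge and no hydrogen, and N7 carries the formal negative charge and one hydrogen. And the alkene? In `CO/[CH:9]=[CH:6]\C`, C9 bears a methoxy group and one hydrogen, while C6 bears a methyl group and one hydrogen. The methoxy and methyl groups stand cis across the double bond as drawn.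

Which end joins which? As drawn, the carbon end of the chain, C4, joins the methyl-bearing C6, and the nitrogen end, N7, joins the methoxy-bearing C9.

What is new in the product `CO[C@H:9]1[NH:7][N:5]=[CH:4][C@H:6]1C`? It has a ring of five atoms, closed by C4-C6 and N7-C9. C9 now bears the methoxy group, one hydrogen and N7, C6 bears the methyl group, one hydrogen and C4, and both are drawn as stereocentres.

On geometries from B3LYP-D3(BJ)/def2-SVP throughout: electronic energies in the gas phase, with barriers from the separated molecules. Between B3LYP-D3(BJ)/def2-SVP and B3LYP-D3(BJ)/def2-TZVP this step's barrier moves by +2.4 kcal/mol: from 2.8 kcal/mol to 5.2 kcal/mol. Eight of ten of the 173 steps of its class computed alike show a move between +2.1 kcal/mol and +3.9 kcal/mol, with a median of +2.6 kcal/mol: this step lies inside that span. What to allow for on a next step of this class computed alike: 1.3 kcal/mol around the barrier at B3LYP-D3(BJ)/def2-SVP with the class's median added, as in eight of ten or more of these steps. On this step itself 2.8 kcal/mol with the median added gives 5.4 kcal/mol, 0.2 kcal/mol from the 5.2 kcal/mol at B3LYP-D3(BJ)/def2-TZVP: within that allowance.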